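On seeing `C1COC([c:8]2[n:11][n:4][cH:5][n:2][n:7]2)O1.C[C:3]#[CH:1]>>C[C:3]1=[CH:1][C@:8]2(C3OCCO3)[N:11]=[N:4][C@H:5]1[N:2]=[N:7]2`, the forecaster thought of an electron-poor ring meeting the triple bond of a small alkyne. The drawing itself settles the bookkeeping. Two bonds form, C5-C3 and C8-C1, so the ring carbons C5 and C8 become the bridgeheads of a bicyclic product. C5 carries a hydrogen atom, and C8 carries the dioxolane ring. On the alkyne, C3 carries the methyl group and C1 a hydrogen atom. In the product C3-C1 is drawn as a double bond, and N2-N7 and N4-N11 are drawn as double bonds between nitrogen atoms.

The step drawn here, read from left to right, is a Diels-Alder reaction of an azine with an alkyne. Partner A is `[cH:5]1[n:4][n:11][c:8](C2OCCO2)[n:7][n:2]1`, which bears N2, N4, C5, N7, C8 and N11, and partner B is `[CH:1]#[C:3]C`, which bears C1 and C3.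

The forecaster reasoned that the low-lying empty orbital of the ring would be the driving feature and that propyne would supply the filled orbital. It reasoned that the methyl group on C3 would push electron density toward C1. That end of the alkyne should then be the better donor. It thought that the dioxolane ring on C8 would be weakly withdrawing through its two oxygen atoms and would enlarge the acceptor character at C8. The most nucleophilic alkyne carbon should then pair with the most electrophilic ring carbon. The forecaster concluded that C8-C1 would be the shorter bond at the transition state and that C5-C3 would trail it, with both bonds still long. The forecaster expected a terminal alkyne without activation to be a sluggish partner for a ring bearing only a mild acceptor. It reasoned that bringing two molecules together would add a further cost in free energy on top of the electronic barrier. The forecaster judged that an exergonic step with forming bonds still long would pass through an early transition state.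

The calculation can now speak to these points one at a time, beginning with the geometry of the saddle point. The optimised structure has a C5-C3 distance of 2.22 Å at the transition state. The forecast of 2.35 Å for C5-C3 is 0.13 Å longer than the calculated value and counts as a hit. At the substituted end of the ring, the saddle point shows a C8-C1 distance of 2.13 Å. The forecast of 2.20 Å for C8-C1 is 0.07 Å longer than the calculated value and counts as a hit. The product end of the path brings a C5-C3 distance of 1.50 Å at the product end of the path and a C8-C1 distance of 1.49 Å.

How far have the bonds come at the saddle point? Charges are IAO charges and bond orders are Wiberg bond orders in the IAO basis, at B3LYP-D3(BJ)/def2-SVP. The two new bonds stand at a C5-C3 bond order of 0.30 at the transition state and a C8-C1 bond order of 0.35. Between the nitrogen atoms the calculation has an N2-N7 bond order of 1.60 and an N4-N11 bond order of 1.59. The ring bonds at C5 show a C5-N2 bond order of 1.26 and a C5-N4 bond order of 1.27, and those at C8 show an N7-C8 bond order of 1.23 and an N11-C8 bond order of 1.22. The alkyne keeps a C3-C1 bond order of 2.46. Along the path the bonds change in one stage. C5-C3 has made 29% of its change in bond order at the transition state, and C8-C1 has made 33% of its change in bond order. On average the two forming bonds stand at 31% of their change in bond order. The blind forecast that the transition state would be early holds: the transition state is early.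

Electron flow between the partners comes next. Partner A has taken up 0.12 e of charge at the transition state, and partner B has given up 0.12 e of charge at the transition state. Among the frontier orbitals stand the LUMO of partner A at -3.2 eV at B3LYP-D3(BJ)/def2-SVP and the HOMO of partner B at -7.3 eV at B3LYP-D3(BJ)/def2-SVP. The gap from the HOMO of partner B to the LUMO of partner A at B3LYP-D3(BJ)/def2-SVP, 4.1 eV, is smaller than the gap from the HOMO of partner A to the LUMO of partner B at B3LYP-D3(BJ)/def2-SVP, 8.0 eV.

That leaves the energies. The setting, unless another is named: free energy (low modes after Grimme, 1 atm), ωB97M-V/def2-TZVP//B3LYP-D3(BJ)/def2-SVP, the gas phase, with a barrier measured from the separated molecules. The cost of reshaping each partner for the saddle point is the natural place to begin, and the electronic distortion energy of partner B at B3LYP-D3(BJ)/def2-SVP in the gas phase, 10.3 kcal/mol, is smaller than that of partner A, 20.0 kcal/mol. The 20.0 kcal/mol of electronic energy to distort partner A, the 10.3 kcal/mol of electronic energy to distort partner B and the electronic interaction energy of -19.4 kcal/mol between them add up to the barrier of 10.9 kcal/mol in electronic energy above the separated molecules at B3LYP-D3(BJ)/def2-SVP in the gas phase. For the step as a whole the calculation gives a reaction energy of -24.3 kcal/mol at ωB97M-V/def2-TZVP//B3LYP-D3(BJ)/def2-SVP in the gas phase, in free energy (low modes after Grimme, 1 atm), between the separate, relaxed molecules of the two sides. The climb to the saddle point comes out as a barrier of 29.4 kcal/mol at ωB97M-V/def2-TZVP//B3LYP-D3(BJ)/def2-SVP in the gas phase, in free energy (low modes after Grimme, 1 atm), above the separated molecules. The blind forecast of 30.0 kcal/mol for the barrier in free energy (low modes after Grimme, 1 atm) above the separated molecules at ωB97M-V/def2-TZVP//B3LYP-D3(BJ)/def2-SVP in the gas phase lies 0.6 kcal/mol over the calculated value and counts as a hit.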